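On seeing `[H]/[O+:1]=[C-:3]/[CH:5](CN=O)[CH3:7]`, the forecaster thought of a carbene carbon, C3, that carries a hydroxyl group through O1 and one alkyl neighbour, C5. The drawn structures give the task. The methyl carbon C7 sits on C5 in the reactant and on C3 in the product `O=NC/[CH:5]=[C:3](\[OH:1])[CH3:7]`. C7-C5 breaks and C7-C3 forms, and in the product C3 and C5 are joined by a double bond, while C3-O1, drawn double in the reactant, has become a single bond. The nitrosomethyl group stays on C5 throughout.

The forecaster pictured the methyl group swinging from C5 toward C3 in a bridged arrangement. It reasoned that the electron pair of the breaking bond would feed into the empty orbital on C3, while the lone pair on C3 would begin to build the new pi bond to C5. The forecaster argued that turning a divalent carbon into an alkene carbon should release much energy. From that it inferred that the transition state should look like the reactant. The methyl group was expected to have moved only partway, with the old bond stretched a little and the new bond still long. The transition state was therefore guessed to be early.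

For the barrier the forecaster weighed three things. It thought that a methyl group should migrate less readily than a hydrogen, since its bonding orbital would have to reorient. It reasoned that donation from the hydroxyl oxygen into the carbene centre would steady the reactant and would take away the eagerness to rearrange. It assumed that the secondary carbon C5 could support some positive character at the migration origin, which should ease the shift somewhat. The forecaster concluded that the climb would be neither trivial nor prohibitive.

The geometry comes before the energy. As to the course of the path, the path has a single stage. The three carbons C7, C3 and C5 form a ring at the saddle point, while O1 lies outside it. The old bond starts from a C7-C5 distance of 1.54 Å at the reactant end of the path. In the optimised saddle point the migrating carbon shows a C7-C5 distance of 1.91 Å at the transition state. The forecast of 1.75 Å for C7-C5 is 0.16 Å shorter than the calculated value. The new bond is found with a C7-C3 distance of 1.82 Å, on its way to a C7-C3 distance of 1.50 Å at the product end of the path. For this second contact, the blind forecast of 2.15 Å for C7-C3 at the transition state is 0.33 Å longer than the calculated value.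

How far have the bonds come? A word on definitions is needed here: the bond orders are of Wiberg's kind, in the IAO basis and the charges are IAO charges, at B3LYP-D3(BJ)/def2-SVP. The methyl carbon is held by C7-C3 with a bond order of 0.56 at the transition state and C7-C5 with a bond order of 0.48. Around it the skeleton has C3-C5 with a bond order of 1.40 and C3-O1 with a bond order of 1.10. Counted as progress, on average the two forming and breaking bonds stand at 52% of their change in bond order. The calculation also assigns a synchronicity of 0.99 at the transition state. The migrating carbon bears a charge of -0.38 e on C7 at the reactant end of the path and a charge of -0.34 e on C7 at the transition state. On the place of the saddle point along the path, the blind forecast that the transition state would be early does not hold: the transition state is central.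

The energies remain, and their convention is stated once: the level is ωB97M-V/def2-TZVP//B3LYP-D3(BJ)/def2-SVP in the gas phase and the energies are given in electronic energy, unless something else is named; a barrier is counted from the minimum at the reactant end of the path. The enol end of the path corresponds to a -45.4 kcal/mol reaction energy in electronic energy between the minima at the two ends of the path at ωB97M-V/def2-TZVP//B3LYP-D3(BJ)/def2-SVP in the gas phase. For the climb, two other functionals are consulted on the same geometries. One yields a barrier of 31.6 kcal/mol in electronic energy above the minimum at the reactant end of the path at B3LYP-D3(BJ)/def2-SVP in the gas phase. The other yields a barrier of 30.5 kcal/mol in electronic energy above the minimum at the reactant end of the path at M06-2X/def2-TZVP//B3LYP-D3(BJ)/def2-SVP in the gas phase. The reference functional arrives at a barrier of 32.0 kcal/mol in electronic energy above the minimum at the reactant end of the path at ωB97M-V/def2-TZVP//B3LYP-D3(BJ)/def2-SVP in the gas phase. The blind forecast of 22.0 kcal/mol for the barrier in electronic energy above the minimum at the reactant end of the path at ωB97M-V/def2-TZVP//B3LYP-D3(BJ)/def2-SVP in the gas phase lies 10.0 kcal/mol under the calculated value.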